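What barrier does the ring closure `Cn1cc(C(F)(F)F)[n:1][c:2]1[N:4]=[N+:9]=[N-:5]>>Cn1cc(C(F)(F)F)[n:1]2[c:2]1[n:4][n:9][n:5]2` have, and how far does that barrier differ from one setting of the calculation to another?

One bond has to be made, N1-N5, and no bond has to be broken outright. Alongside it, C2-N4 gains double-bond character and N1-C2 and N4-N9 each drop to a single bond. The reactant is an imidazole with three substituents. A methyl group stands on the ring nitrogen bonded to C2, a trifluoromethyl group stands on the ring carbon bonded to N1, and the azide group stands on C2 through N4. N1 itself carries no substituent. Along the azide chain, N4 is joined to C2, N9 is the central nitrogen with a positive formal charge, and N5 is the terminal nitrogen with a negative formal charge. Counting from N5 through N9, N4 and C2 to N1 gives a chain of five atoms, so joining its two ends closes a five-membered ring. That ring holds N1, C2, N4, N9 and N5: four nitrogens and one carbon, a tetrazole. It shares N1-C2 with the imidazole ring, so the product is a fused bicycle in which N1 has three ring neighbours: C2, N5 and the carbon bearing the trifluoromethyl group. The methyl and trifluoromethyl groups stay where they are, no atom enters or leaves, and the product is an isomer of the reactant. The product as drawn carries no formal charges, so the charge pair of the azide group is gone. What has to be estimated is the height of the saddle point between the open azide and the closed ring.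

Each number in a solvent rests on single points at the gas-phase geometries, in electronic energy at B3LYP-D3(BJ)/def2-SVP, and is set against the gas phase; the barrier is counted from the minimum at the reactant end of the path; up to 0.5 kcal/mol counts as about the same. The calculation gives this ring closure a barrier of 27.6 kcal/mol in the gas phase. Acetonitrile lowers the barrier by 0.4 kcal/mol in the conductor-like model and lowers it by 1.3 kcal/mol in SMD: the first counts as about the same as in the gas phase. Toluene lowers the barrier by 0.2 kcal/mol in the conductor-like model and lowers it by 0.9 kcal/mol in SMD: the first counts as about the same as in the gas phase. Between the two solvents in the conductor-like model the barrier differs by 0.2 kcal/mol, which counts as about the same. By charge is meant the IAO charge. The labelled atoms are N1 and C2 of the imidazole ring and the azide nitrogens N4, N9 and N5, and the bonds that change at them are N1-N5, C2-N4, N4-N9, N9-N5 and N1-C2. The labelled atoms bear 0.40 e less charge, whatever its sign, at the transition state than at the reactant end of the path. In every 100 steps computed alike whose labelled atoms bear over 0.10 e less charge, signs aside, at the transition state, acetonitrile in the conductor-like model lowers the barrier in 31, raises it in 34 and leaves it about the same in 35: this step belongs to the 35 with about the same barrier; in SMD acetonitrile lowers this step's barrier.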